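Start with what sits on and next to the reacting atoms in this reaction: `C[C:1]1=[C:6](c2ccco2)[O:9][C:10](=[O:3])[C:5]1=[O:2]>>C[C:1]([C:6](c1ccco1)=[O:9])=[C:5]=[O:2].[C-:10]#[O+:3]`. The step drawn here, read from left to right, is a loss of carbon monoxide from a furan-2,3-dione to an alpha-oxoketene.

What are you looking at on the left? A ring of five atoms: C1, C6, O9, C10 and C5, closing from C5 back to C1. C1 bears a methyl group. C6 bears a furan ring, attached through the furan carbon next to the furan oxygen. C1 and C6 share the carbon-carbon double bond of the ring. O9 is the ring oxygen, and it links C6 to C10. C10 carries O3 as a carbonyl group, and C5 carries O2 as a second carbonyl group. These two carbonyl carbons are joined directly to each other, and C5 is also bonded to C1.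

Which bonds have to go? Two bonds break, O9-C10 and C10-C5, and each of them is a bond to C10. Nothing forms between atoms that were unbonded in the reactant; every other change is a change of bond order between atoms already joined.

What leaves? C10 and O3 depart as carbon monoxide, the small product on the right, where C10-O3 rises to a triple bond. The other product is an open chain: the ring of five is gone and the furan ring stays. In it, O9-C6 rises to a double bond, and C6 is now a ketone carbon bearing O9 and the furan ring. C1-C6 drops to a single bond. C5-C1 rises to a double bond, and C5 now bears just C1 and O2, while C1 bears the methyl group and C6.

Geometries from B3LYP-D3(BJ)/def2-SVP; on them electronic energies in the gas phase, barriers from the reactant at its lowest located minimum. Between B3LYP-D3(BJ)/def2-SVP and ωB97M-V/def2-TZVP this step's barrier moves by -1.7 kcal/mol: from 34.7 kcal/mol to 33.0 kcal/mol. Its class, 219 steps computed alike, has a median of -0.5 kcal/mol for that change, with eight of ten from -2.4 kcal/mol to +0.3 kcal/mol: this step lies inside that span. A small median move, -0.5 kcal/mol: on a next step of this class computed alike allow for 1.9 kcal/mol around the barrier at B3LYP-D3(BJ)/def2-SVP with the median added: so near the sum came to the barrier at ωB97M-V/def2-TZVP in eight of ten or more of these steps. This step's own sum, 34.2 kcal/mol, misses its barrier at ωB97M-V/def2-TZVP by 1.2 kcal/mol: within the allowance.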